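Notes to self: ring opening of a cyclobutenone, two rival paths from one reactant.

Start with the drawing. The reactant is `C[C@@H:4]1[C:7](=O)[CH:1]=[C:8]1c1cccnc1`, and its ring has four atoms. Walking round it: C7 is the carbonyl carbon; C4, next to it, carries a methyl group and a hydrogen and is a stereocentre as drawn; C8, the neighbour of C4, carries the pyridine ring; C1 carries one hydrogen and links C8 back to C7. The ring double bond lies between C1 and C8. So the methyl group sits on one end of the bond between C7 and C4, the carbonyl group on the other, and the pyridine ring on the atom next to C4.

The step as drawn is `C[C@@H:4]1[C:7](=O)[CH:1]=[C:8]1c1cccnc1>>C/[CH:4]=[C:8](\c1cccnc1)[CH:1]=[C:7]=O`. C7-C4 breaks, and the ring is gone. C8-C4 rises to a double bond. C1-C8 drops to a single bond. C7-C1 rises to a double bond, and C7 ends up as the middle carbon of a ketene, between C1 and the oxygen.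

Now the fork. The bonds give no fork at all: both paths start from the same reactant and break the same bond. The paths go by the name of the new alkene. The Z-alkene path ends at `C/C=C(/C=C=O)c1cccnc1`, where the methyl group and the pyridine ring stand on the same side of the new double bond. The E-alkene path ends at `C/C=C(\C=C=O)c1cccnc1`, where those two groups stand on opposite sides. That leaves three open questions. Where along the path does each saddle point lie? Do the two saddle points differ at the breaking bond? How high is each barrier?

One convention before any of that: by bond order is meant the Wiberg bond order in the IAO basis, by charge the IAO charge, at B3LYP-D3(BJ)/def2-SVP.

Take the place on the path. The transition state is central in both paths.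

Next, the breaking bond and the two carbons at its ends, side by side for the two paths: the two paths are about the same in the C7-C4 distance, the charge on C7 and the charge on C4, all at the transition state.

On to the heights, which need their own convention: what follows is electronic energy at ωB97M-V/def2-TZVP on geometries from B3LYP-D3(BJ)/def2-SVP in the gas phase wherever nothing else is named, with each barrier counted from the reactant at its lowest located minimum. What separates the two saddle points in energy? Going from the E-alkene path to the Z-alkene path lowers the barrier in electronic energy above the reactant at its lowest located minimum at ωB97M-V/def2-TZVP//B3LYP-D3(BJ)/def2-SVP in the gas phase by 3.5 kcal/mol, from 31.3 kcal/mol to 27.8 kcal/mol.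

The verdict for these notes: the Z-alkene path is favoured over the E-alkene path, of the paths computed.

How do the two open-chain products sit against the reactant? The reaction energy in electronic energy between the reactant and the product, each at its lowest located minimum at ωB97M-V/def2-TZVP//B3LYP-D3(BJ)/def2-SVP in the gas phase on the E-alkene path, 1.1 kcal/mol, and that on the Z-alkene path, 1.5 kcal/mol, are about the same.

Last entry, the pair of barriers once more from the geometry calculations: the barrier in electronic energy above the reactant at its lowest located minimum at B3LYP-D3(BJ)/def2-SVP in the gas phase on the Z-alkene path, 25.0 kcal/mol, is lower than that on the E-alkene path, 28.4 kcal/mol.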